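`N#C[C:3]1=[C:11](C#N)[C@@:9]2(c3ncco3)[CH:8]=[CH:10][C@@H:4]1[CH2:1][CH2:7]2`

Start with two bonds, C9-C7 and C4-C1, and keep your eye on them while you read the reaction as drawn: `N#C[C:3]1=[C:11](C#N)[C@@:9]2(c3ncco3)[CH:8]=[CH:10][C@@H:4]1[CH2:1][CH2:7]2>>N#C[c:3]1[c:11](C#N)[c:9](-c2ncco2)[cH:8][cH:10][cH:4]1.[CH2:1]=[CH2:7]`. As drawn, from left to right, this step is a retro-Diels-Alder loss of an alkene from a bicyclooctadiene to an arene.

What is the starting molecule? Read the labels round its six-membered ring: C3, C11, C9, C8, C10, C4, and back to C3. That ring holds two double bonds, C11-C3 and C10-C8. A bridge of two carbons spans it: C4 is bonded to the methylene carbon C1, C1 to the methylene carbon C7, and C7 to C9. So C4 and C9 are the two bridgehead carbons, with two ring atoms between them on either side.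

What do you find at the reacting atoms? C9 carries an oxazole ring, joined through the carbon between that ring's nitrogen and oxygen, and C9 has no hydrogen. C4 carries one hydrogen. C3 and C11 each carry a cyano group, and C8 and C10 each carry one hydrogen.

Now the changes. C9-C7 breaks, C4-C1 breaks, and the bridge leaves the ring. C1-C7 rises to a double bond. And inside the ring? C9-C11, C9-C8, C3-C4 and C4-C10, drawn single on the left, gain double-bond character, while C11-C3 and C10-C8 drop below a double bond in order. On the right you have a new arene ring, with the oxazole ring still on C9 and a hydrogen still on C4, and beside it ethene, made of C1 and C7 alone.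

The geometries come from B3LYP-D3(BJ)/def2-SVP; the barriers, electronic energies in the gas phase, count from the reactant at its lowest located minimum. +7.6 kcal/mol: by so much this step's barrier moves from B3LYP-D3(BJ)/def2-SVP, 27.5 kcal/mol, to ωB97M-V/def2-TZVP, 35.1 kcal/mol. Eight of ten of the 78 steps of its class computed alike show a move between +6.0 kcal/mol and +8.0 kcal/mol, with a median of +6.8 kcal/mol: this step lies inside that span. The barrier at B3LYP-D3(BJ)/def2-SVP with the class's median added came within 1.2 kcal/mol of the barrier at ωB97M-V/def2-TZVP in eight of ten or more of these steps: allow for as much on a next step of the class. Tried on this step: 34.3 kcal/mol expected, 35.1 kcal/mol found at ωB97M-V/def2-TZVP: off by 0.8 kcal/mol, inside the allowance.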